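In `C[C:2]#[N+:5][S-:3]` a methyl group sits on C2, C2 is triply bonded to N5, and N5 is joined to S3; the formal positive charge stands on N5 and the formal negative charge on S3. In `COC(=O)[C:7]#[N:4]` the ester group sits on C7, and C7 is triply bonded to N4. The reaction as drawn is `C[C:2]#[N+:5][S-:3].COC(=O)[C:7]#[N:4]>>COC(=O)[c:7]1[s:3][n:5][c:2](C)[n:4]1`. As drawn, from left to right, this step is a 1,3-dipolar cycloaddition of a nitrile sulfide to a nitrile. The new bonds are C2-N4 and S3-C7. The product `COC(=O)c1nc(C)ns1` has a five-membered ring: the ring carbon between sulfur and nitrogen carries the ester group, and the ring carbon between the two nitrogens carries the methyl group.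

A chemist planning around this step wants one figure for the cost of getting over the saddle point. Which figure is that? Which kind of energy does it use, and where does the count start?

The level is ωB97M-V/def2-TZVP//B3LYP-D3(BJ)/def2-SVP in the gas phase and the energies are given in electronic energy, unless something else is named; a barrier is counted from the separated molecules. The bare electronic figure is a barrier in electronic energy above the separated molecules at ωB97M-V/def2-TZVP//B3LYP-D3(BJ)/def2-SVP in the gas phase that comes to 3.6 kcal/mol.

Now for the other kinds of energy, one at a time. Zero-point energy is the energy of vibration that a molecule keeps even in its lowest state. With it in the count, the calculation reports a barrier in electronic energy with zero-point energy above the separated molecules at ωB97M-V/def2-TZVP//B3LYP-D3(BJ)/def2-SVP in the gas phase that comes to 4.6 kcal/mol. Enthalpy is next, with a barrier in enthalpy above the separated molecules at ωB97M-V/def2-TZVP//B3LYP-D3(BJ)/def2-SVP in the gas phase that comes to 4.1 kcal/mol. Then comes a barrier in free energy (harmonic, 1 atm) above the separated molecules at ωB97M-V/def2-TZVP//B3LYP-D3(BJ)/def2-SVP in the gas phase that comes to 15.5 kcal/mol. Going from electronic energy to free energy (harmonic, 1 atm) at B3LYP-D3(BJ)/def2-SVP in the gas phase raises the barrier, counted from the separated molecules, by 11.9 kcal/mol. The low modes get their own treatment in a barrier in free energy (low modes after Grimme, 1 atm) above the separated molecules at ωB97M-V/def2-TZVP//B3LYP-D3(BJ)/def2-SVP in the gas phase that comes to 16.4 kcal/mol. A change of standard state brings a barrier in free energy (harmonic, 1 M) above the separated molecules at ωB97M-V/def2-TZVP//B3LYP-D3(BJ)/def2-SVP in the gas phase that comes to 13.6 kcal/mol. With that standard state and the low-mode treatment both in place, the figure is a barrier in free energy (low modes after Grimme, 1 M) above the separated molecules at ωB97M-V/def2-TZVP//B3LYP-D3(BJ)/def2-SVP in the gas phase that comes to 14.5 kcal/mol.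

Every barrier so far starts from the separated molecules. Where else can the count start? The two partners also form a complex at the reactant end of the path, and that minimum is a starting point of its own. Counted from the complex of the two partners the barrier in electronic energy at B3LYP-D3(BJ)/def2-SVP in the gas phase is 9.6 kcal/mol higher than counted from the separated molecules. One caution: in a basis of this size each partner borrows the other's basis functions once the two are close, which lowers the complex and the transition state by a few kcal/mol against the separated molecules (basis-set superposition). The calculation has a barrier in electronic energy above the complex of the two partners at ωB97M-V/def2-TZVP//B3LYP-D3(BJ)/def2-SVP in the gas phase that comes to 11.8 kcal/mol. Its free-energy counterpart is a barrier in free energy (harmonic, 1 M) above the complex of the two partners at ωB97M-V/def2-TZVP//B3LYP-D3(BJ)/def2-SVP in the gas phase that comes to 14.4 kcal/mol.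

Where does the step lead? The step has a -47.6 kcal/mol reaction energy in electronic energy between the minima at the two ends of the path at B3LYP-D3(BJ)/def2-SVP in the gas phase. The path ends with a -53.7 kcal/mol reaction energy in electronic energy between the minima at the two ends of the path at ωB97M-V/def2-TZVP//B3LYP-D3(BJ)/def2-SVP in the gas phase.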